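Question: describe, from the structures alone and then along the computed path, how `[H]/[N:4]=[N:5]\C[C:1](O)=[O:9]` closes to `O[C:1]12C[N:5]1[NH:4][O:9]2`, where the saddle point lies and what the barrier is.

Two bonds have to be made. C1-N5 forms, and N4-O9 forms. No bond of the drawn reactant is broken outright. Two bonds give up their double character instead: C1-O9 drops to a single bond, and N5-N4 drops to a single bond. The whole change reads `[H]/[N:4]=[N:5]\C[C:1](O)=[O:9]>>O[C:1]12C[N:5]1[NH:4][O:9]2`.

In the reactant, N5 is joined through a methylene group to C1, the carbon of the acid group, which also bears a hydroxyl group and the doubly bonded O9. N4 is the outer nitrogen and carries a hydrogen, which it keeps in the product. The new link C1-N5 closes a ring of three atoms out of C1, the methylene carbon and N5. The new link N4-O9 closes a second ring out of C1, N5, N4 and O9. The two rings share the C1-N5 edge, so the product is bicyclic, with the hydroxyl group still on C1. The reacting atoms form a ring of four atoms at the transition state.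

Three things are open. Where in the stretch of bond change does the transition state lie? Which of the two new bonds has come further there? How high is the barrier?

Two conventions come in at this stage. For the bonds, by bond order is meant the Wiberg bond order in the IAO basis. For the energies, unless something else is named, an energy here is an electronic energy at B3LYP-D3(BJ)/def2-SVP in the gas phase, and a barrier is counted from the minimum at the reactant end of the path.

Start at the reactant end of the stretch and look at the two gaps that are to close, the one from carbon to nitrogen and the one from nitrogen to oxygen. The calculation finds that at 2% of the stretch of the path in which the bonds change the electronic energy at B3LYP-D3(BJ)/def2-SVP in the gas phase is 49.6 kcal/mol above the minimum at the reactant end of the path, with C1-N5 at 2.07 Å (bond order 0.02), N4-O9 at 1.95 Å (0.14).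

Next, go on to the region of the top of the profile and look at the same two contacts again, each with its length and its bond order. There, at 52% of that stretch the energy is 89.3 kcal/mol, with C1-N5 at 1.88 Å (bond order 0.43), N4-O9 at 1.59 Å (0.75).

Where is the saddle point itself? In the calculation, the transition state lies at 54% of the stretch of the path in which the bonds change. As a verdict on its position, judged by how far the bond changes have come, the transition state is late.

Which new bond has come further at that point? The computed bond orders say that at the transition state, N4-O9 is further along than C1-N5. Each bond also has its own midpoint on the path: N4-O9 reaches half of its change at 36% of the stretch of the path in which the bonds change, and C1-N5 reaches half of its change at 54% of that stretch.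

Is there any intermediate on the way? For the profile as a whole, the path has a single stage.

How high is the climb? The optimised path has a barrier of 89.3 kcal/mol in electronic energy above the minimum at the reactant end of the path at B3LYP-D3(BJ)/def2-SVP in the gas phase. A single-point energy on the same geometries yields a barrier of 85.8 kcal/mol in electronic energy above the minimum at the reactant end of the path at ωB97M-V/def2-TZVP//B3LYP-D3(BJ)/def2-SVP in the gas phase.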